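Question: in the reaction `COC(=O)Oc1ccc(-[c:2]2[n:1][n:4][n:8](C)[n:6]2)cc1>>COC(=O)Oc1ccc([C:2]#[N+:6][N-:8]C)cc1.[N:1]#[N:4]`, which bonds between the labelled atoms have to break, which change their order, and what does each reacting atom carry on each side?

The step drawn here, read from left to right, is a loss of dinitrogen from a 2,5-disubstituted tetrazole to a nitrile imine.

Answer: C2-N1 and N8-N4 are the two bonds that break, and no bond forms between atoms that stand apart in the reactant. C2-N6 and N4-N1 are the two bonds that remain and change their order.

The reactant `COC(=O)Oc1ccc(-[c:2]2[n:1][n:4][n:8](C)[n:6]2)cc1` holds a tetrazole, a five-membered ring of one carbon and four nitrogens, joined through its carbon to a benzene ring. The tetrazole runs from C2 to N1, N4, N8, N6 and back to C2. C2 bears the benzene ring, N8 bears the methyl group, and N1, N4 and N6 bear no substituent. Opposite the tetrazole, the benzene ring carries a methyl carbonate group: a carbonyl carbon with a methoxy group and a second oxygen that links it to the benzene ring. None of these atoms is among the reacting atoms, and the group appears unchanged on the right of the arrow.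

With C2-N1 and N8-N4 broken, the tetrazole is open and two molecules stand on the right. N1 and N4 make up `[N:1]#[N:4]`, in which N4-N1 rises to a triple bond. The other molecule is `C[N-:8][N+:6]#[C:2]c1ccc(OC(=O)OC)cc1`: C2-N6 rises to a triple bond, C2 keeps the benzene ring, N6 carries a formal positive charge and stays bonded to N8, and N8 carries a formal negative charge and keeps the methyl group.

B3LYP-D3(BJ)/def2-SVP, gas phase, for energies, geometries and harmonic frequencies alike; in this class one molecule passes through the saddle point, and both barriers count from the reactant at its lowest located minimum. Zero-point energy is what a molecule's vibrations keep at absolute zero; a barrier takes in its change from starting point to saddle point. In electronic energy 44.3 kcal/mol, with zero-point energy 40.5 kcal/mol: this reaction's correction comes to -3.8 kcal/mol. Over 197 counted reactions of the class: a median of -3.7 kcal/mol, -3.9 kcal/mol to -3.6 kcal/mol for four in five. For a further reaction of the class: its electronic barrier less 3.7 kcal/mol, margin 0.2 kcal/mol: enough in at least four of five counted reactions. Here: 40.6 kcal/mol with the median correction, 40.5 kcal/mol by the calculation: 0.1 kcal/mol apart, inside the margin.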